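Student: If a paper quotes one barrier for this ring expansion, how far does that number depend on the level at which it was evaluated?

Tutor: Let us begin with the structures themselves. The reactant `C/[CH:5]=[CH:9]/[CH:7]1CC[C:1]1=O` is a ring of four carbon atoms. C1 is the carbonyl carbon of that ring, and its ring neighbour C7 carries a propenyl side chain. In the chain, C9 is attached to C7, C9 is joined to C5 by a double bond, and C5 bears a methyl group. The product `C[CH:5]1[C:1](=O)CC[CH:7]=[CH:9]1` is a ring of six carbon atoms, still a ketone. Reading one drawing against the other tells us what must happen. C5-C1 forms. C1-C7 breaks. C9-C7 rises to a double bond, and C5-C9 drops to a single bond. So the carbonyl carbon leaves C7 and arrives at the methyl-bearing end of the chain, and the double bond shifts by one position. At the saddle point the reacting atoms C1, C7, C9 and C5 form a ring of four atoms.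

The saddle point and the minima on both sides of it were optimised at B3LYP-D3(BJ)/def2-SVP, and every other level is a single point on those geometries. Before any energy, the convention: energies are given in electronic energy at B3LYP-D3(BJ)/def2-SVP in the gas phase, unless something else is named, and a barrier is counted from the minimum at the reactant end of the path.

Two things are open. What does a change of level do to the barrier of this step? And how high is the barrier at each level?

The shifts come ahead of the barriers. Keeping the basis set and leaving out the dispersion correction, going from B3LYP-D3(BJ)/def2-SVP to B3LYP/def2-SVP//B3LYP-D3(BJ)/def2-SVP, in electronic energy in the gas phase, raises the barrier, counted from the minimum at the reactant end of the path, by 2.0 kcal/mol. For the other single-point level, going from B3LYP-D3(BJ)/def2-SVP to ωB97M-V/def2-TZVP//B3LYP-D3(BJ)/def2-SVP, in electronic energy in the gas phase, raises the barrier, counted from the minimum at the reactant end of the path, by 3.2 kcal/mol.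

Now the barriers themselves, in the same order of levels. At the geometry's own level the calculation gives a barrier of 41.5 kcal/mol in electronic energy above the minimum at the reactant end of the path at B3LYP-D3(BJ)/def2-SVP in the gas phase. The next single point yields a barrier of 43.5 kcal/mol in electronic energy above the minimum at the reactant end of the path at B3LYP/def2-SVP//B3LYP-D3(BJ)/def2-SVP in the gas phase. The remaining one comes out as a barrier of 44.7 kcal/mol in electronic energy above the minimum at the reactant end of the path at ωB97M-V/def2-TZVP//B3LYP-D3(BJ)/def2-SVP in the gas phase.

What about the energy between the two ends of the path? Here the geometry's own level has a reaction energy in electronic energy between the minima at the two ends of the path at B3LYP-D3(BJ)/def2-SVP in the gas phase that comes to -22.7 kcal/mol. Beside it stands a reaction energy in electronic energy between the minima at the two ends of the path at B3LYP/def2-SVP//B3LYP-D3(BJ)/def2-SVP in the gas phase that comes to -20.6 kcal/mol. The series closes with a reaction energy in electronic energy between the minima at the two ends of the path at ωB97M-V/def2-TZVP//B3LYP-D3(BJ)/def2-SVP in the gas phase that comes to -22.1 kcal/mol.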